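`Clc1ccc(C(c2ccc(Cl)cc2)[S@H+:6][SiH2-:8])cc1>>Clc1ccc(C(c2ccc(Cl)cc2)[S:6][SiH3:8])cc1`

`CCC(CC)[S@@H+:6][SiH2-:8]>>CCC(CC)[S:6][SiH3:8]`

The two reactions drawn here belong to one class: read from left to right, each is a shift of a hydrogen from sulfur to silicon in the Lewis adduct of a silylene with a single thiol molecule, the second half of the insertion into the S-H bond, computed in the gas phase.

The single change between the two structures is the pair of groups on the carbon bound to S6: two 4-chlorophenyl rings in the 4-chlorophenyl member, two ethyl groups in the ethyl member. Keep this straight: the first reaction drawn is the 4-chlorophenyl member, the second the ethyl member. That carbon carries one hydrogen of its own in both. With the ethyl groups attached, it is the middle carbon of a five-carbon chain. Each ring in the other member is a six-carbon benzene ring with its chlorine opposite the point of attachment. Where the change sits: the rings and the ethyl groups are one atom removed from S6, the atom that gives up H6, and two atoms removed from Si8.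

Now the reacting atoms, the same in both members. In the reactant, S6 has three bonds, to the carbon, to H6 and to Si8, and a formal positive charge. Si8 has S6 and two hydrogens, and a formal negative charge. The Si8-H6 bond forms and the S6-H6 bond breaks. The bond between S6 and Si8 is drawn single on both sides. Each product has neutral atoms throughout: S6 has two bonds, and Si8 has S6 and three hydrogens, the former H6 among them. The 4-chlorophenyl member ends as a sulfide linking the carbon with the two rings to that silyl group, and the ethyl member ends as a sulfide linking the carbon with the two ethyl groups to it.

The numbers compared are electronic energies at B3LYP-D3(BJ)/def2-SVP; no structure is optimised anew in the solvent model: the geometries are the gas-phase ones; both members' barriers are counted from the reactant at its lowest located minimum; a gap is called only where it is larger than 1.0 kcal/mol.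

The 4-chlorophenyl member's barrier stands at 14.8 kcal/mol and the ethyl member's at 16.3 kcal/mol in the gas phase; between the two lies a gap of 1.5 kcal/mol, the 4-chlorophenyl member being the lower.

In a conductor-like polarizable continuum model of acetonitrile, the 4-chlorophenyl member has a barrier of 18.9 kcal/mol and the ethyl member one of 20.6 kcal/mol: the two lie 1.7 kcal/mol apart, and the 4-chlorophenyl member has the lower barrier.

Set against the gas phase, the conductor-like model of acetonitrile moves the 4-chlorophenyl member's barrier by +4.1 kcal/mol and the ethyl member's by +4.3 kcal/mol; the gap between the two, counted as the ethyl member's barrier less the 4-chlorophenyl member's, changes from +1.5 kcal/mol to +1.7 kcal/mol, by 0.2 kcal/mol.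

With 123 pairs of 117 reactions of this class counted, the same change of medium moves a barrier by 4.0 kcal/mol in the median and a pair's gap by 0.5 kcal/mol, sizes without sign; eight of ten gaps move by 0.9 kcal/mol or less; the order that is called in the gas phase, in 50 pairs, stands in the conductor-like model of acetonitrile in 31, is turned round in none and is too close to call in 19; this pair is among those counted.

If a further pair of this class is in question, the gap in the conductor-like model of acetonitrile is usually found within 0.9 kcal/mol of the gap in the gas phase; a single barrier is another matter: its median move, 4.0 kcal/mol, is at least twice the gap's, 0.5 kcal/mol; these numbers leave aside how near the continuum model comes to the truth.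

This pair's gap moves by 0.2 kcal/mol, within the allowance of 0.9 kcal/mol; and the order stands: the lower barrier is the 4-chlorophenyl member's in the gas phase and in the conductor-like model of acetonitrile.

How often such an estimate holds was counted on some computed cases of the class; for further cases it may hold less often.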